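Take nothing on trust and begin with what the drawing itself shows. In `C[C:4]#[N+:8][CH2-:1]` a methyl group sits on C4, C4 is joined by a triple bond to N8, and N8, which bears a formal positive charge, carries C1, a methylene end with a formal negative charge. In `COC[C:7]#[N:2]` a methoxymethyl group sits on C7, and C7 is joined by a triple bond to N2, which bears no further group. The arrow leads to `COC[C:7]1=[N:2][CH2:1][N:8]=[C:4]1C`, which holds a ring of five atoms. The ring runs through C7, N2, C1, N8 and C4. Two bonds form, C4-C7 and C1-N2. C7-N2 and C4-N8 are each drawn triple on the left of the arrow and double in the ring. The methyl group stays on C4 and the methoxymethyl group stays on C7, so the two carbons that bear these groups end up as neighbours, while C1 comes to stand between N2 and N8.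

As drawn, from left to right, this step is a 1,3-dipolar cycloaddition of a nitrile ylide to a nitrile.

A drawing shows the two ends of a step, and the way between them is a matter for the calculation. Its terms come first. The bond orders are of Wiberg's kind, in the IAO basis and the charges are IAO charges. Unless something else is named, an energy here is an electronic energy at B3LYP-D3(BJ)/def2-SVP in the gas phase, and a barrier is counted from the complex of the two partners.

Take C4 and C7, the two carbons with the groups, then C1 and N2, the other pair that has to meet. How far apart do they stand at a point on the climb? At 26% of the stretch of the path in which the bonds change the electronic energy at B3LYP-D3(BJ)/def2-SVP in the gas phase is 7.1 kcal/mol above the complex of the two partners, with C4-C7 at 2.39 Å (bond order 0.17), C1-N2 at 2.57 Å (0.11).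

Now the summit, and a sceptic asks for its place. Where does the transition state lie? The transition state lies at 40% of the stretch of the path in which the bonds change. How high does it stand? The climb comes out as a barrier in electronic energy above the complex of the two partners at B3LYP-D3(BJ)/def2-SVP in the gas phase that comes to 8.3 kcal/mol. Beside it stands a barrier in electronic energy above the complex of the two partners at ωB97M-V/def2-TZVP//B3LYP-D3(BJ)/def2-SVP in the gas phase that comes to 10.4 kcal/mol. How far have the bonds come there? Judged by how far the bond changes have come at the transition state, 24% on average (under 40% early, over 60% late), the transition state is early; the per cent of the stretch says where it lies on the way, which is another measure. The path runs in one stage.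

C4 and C7, C1 and N2: these pairs need checking once more. How close do they stand on the far side of the transition state? At 97% of the stretch of the path in which the bonds change the electronic energy at B3LYP-D3(BJ)/def2-SVP in the gas phase is 43.8 kcal/mol below the complex of the two partners, with C4-C7 at 1.60 Å (bond order 0.96), C1-N2 at 1.57 Å (0.95). At 97% of that stretch the path is not yet at its end: the energy there lies 12.8 kcal/mol above the minimum at the product end of the path. The calculation gives a reaction energy of -56.6 kcal/mol in electronic energy between the minima at the two ends of the path at B3LYP-D3(BJ)/def2-SVP in the gas phase.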